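The step `O=[C:1]=[CH:7]Br.CCC[CH:6]=[O:4]>>CCC[C@@H:6]1[C@@H:7](Br)[C:1](=O)[O:4]1` calls for two new bonds, C7-C6 and C1-O4, while C7-C1 drops to a single bond and C6-O4 drops to a single bond. One partner, `O=[C:1]=[CH:7]Br`, is a ketene. Its atom C1 carries two double bonds, one to an unlabelled oxygen atom and one to C7, and it bears no hydrogen. Its atom C7 holds one hydrogen atom and the bromine atom. The other partner, `CCC[CH:6]=[O:4]`, is butanal, an aldehyde. Its atom C6 carries the propyl chain, one hydrogen atom and a double bond to O4. Neither reactant holds a ring, and no formal charge is drawn on any atom.

The two double bonds that change lie in different molecules, and each new bond joins an atom of one partner to an atom of the other: C7 binds C6, and C1 binds O4. These connections link C6, C7, C1 and O4 into a closed path, so the product `CCC[C@H:6]1[O:4][C:1](=O)[C@@H:7]1Br` holds a four-membered ring and is a beta-lactone with O4 as its ring oxygen. C1 becomes the carbonyl carbon of the lactone and keeps its unlabelled oxygen atom as a doubly bonded substituent outside the ring. The bromine atom stays on C7 and the propyl chain stays on C6, so these two groups stand on neighbouring ring carbons. Each of these two carbons also keeps its hydrogen atom. C6 and C7 are both stereocentres as drawn, and the product is drawn as a single stereoisomer. Every atom of the two reactants appears in the product, so the step is an addition.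

How high is the barrier to this addition?

Energies are electronic, at B3LYP-D3(BJ)/def2-SVP; the barrier is counted from the complex of the two partners; each number in a solvent rests on single points at the gas-phase geometries and is set against the gas phase; 0.5 kcal/mol or less counts as about the same. The calculation finds a barrier of 20.9 kcal/mol in the gas phase for this step. In the conductor-like model acetonitrile lowers the barrier by 3.2 kcal/mol and toluene lowers it by 1.6 kcal/mol. In SMD acetonitrile lowers the barrier by 3.9 kcal/mol and toluene lowers it by 1.9 kcal/mol. Between the conductor-like model and SMD the barrier differs most for acetonitrile: by 0.7 kcal/mol, SMD's being the lower. By charge is meant the IAO charge. The labelled atoms are C1, the central carbon of the ketene, C7, its bromine-bearing carbon, C6, the carbonyl carbon of the aldehyde, and O4, the oxygen of that carbonyl group; at these atoms C7-C6 and C1-O4 form, C7-C1 drops to a single bond and C6-O4 drops to a single bond. The labelled atoms bear 0.11 e less charge, whatever its sign, at the transition state than at the reactant end of the path. Of every 100 steps computed alike whose labelled atoms bear over 0.10 e less charge, signs aside, at the transition state, acetonitrile in the conductor-like model lowers the barrier in 31, leaves it about the same in 36 and raises it in 33: this step is one of the 31 with the lower barrier; in SMD acetonitrile lowers this step's barrier.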